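I start with what is drawn. One partner is `C=C[C:1](C(=O)OC)=[N+:2]=[N-:9]`. Its C1 carries a vinyl group and a methyl ester group, and C1 is joined to N2, which is joined to the terminal N9. N2 has the formal positive charge, N9 the negative one. The other partner is `FC(F)(F)[C:4]#[CH:3]`. Its C4 carries the trifluoromethyl group. Its C3 carries only a hydrogen.

The product is `C=C[C@@:1]1(C(=O)OC)[N:2]=[N:9][C:4](C(F)(F)F)=[CH:3]1`. I read the ring atom by atom: C1, N2, N9, C4, C3, and round again to C1. That is a ring of five atoms. C1 still holds the vinyl group and the ester group, now with four different neighbours. C4 still holds the trifluoromethyl group, and it sits next to N9.

Now the bonds. C1-C3 forms. N9-C4 forms. The C1-N2 bond drops to a single bond. The triple bond C3-C4 is drawn as a double bond in the ring. No bond of either partner breaks as drawn.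

My questions are these. Where on the path does the transition state lie? Do the bond changes come in one stage or in several? How high is the barrier? How long are the two new bonds at chosen points between the two ends?

I need conventions to go on. On words: by bond order is meant the Wiberg bond order in the IAO basis, by charge the IAO charge. On energies: what follows is electronic energy at B3LYP-D3(BJ)/def2-SVP in the gas phase wherever nothing else is named, with each barrier counted from the complex of the two partners.

I walk from the reactant end. I pick a point on the climb and look at the two gaps, from C1 to C3 and from N9 to C4. There, 24% into the stretch of the path in which the bonds change, the electronic energy at B3LYP-D3(BJ)/def2-SVP in the gas phase stands at 18.2 kcal/mol above the complex of the two partners; C1-C3 is 2.36 Å long (bond order 0.17), N9-C4 is 2.33 Å long (0.16).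

Next I want the top of the path. In the calculation, the transition state comes at 37% of the stretch of the path in which the bonds change. The reacting atoms form a ring of five atoms there, and the ester's carbonyl group is s-trans to the reacting C1-N2 double bond. As for its character, judged by how far the bond changes have come, the transition state is early.

Now the height. The path's own level has a 20.0 kcal/mol barrier in electronic energy above the complex of the two partners at B3LYP-D3(BJ)/def2-SVP in the gas phase. A single-point energy on the same geometry yields a 21.2 kcal/mol barrier in electronic energy above the complex of the two partners at ωB97M-V/def2-TZVP//B3LYP-D3(BJ)/def2-SVP in the gas phase.

Past the top I ask how far along each new bond reaches its midpoint. For the carbon-carbon bond, C1-C3 is half changed at 50% of the stretch of the path in which the bonds change. For the nitrogen-carbon bond, N9-C4 is half changed at 56% of that stretch.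

That leaves the question of stages. The computed answer: along the path the bonds change in one stage.

Last I go to the product end. What remains to look at is the closed ring: the two new bonds, their lengths, their bond orders, and the energy beside them. At this end, 97% into the stretch of the path in which the bonds change, the electronic energy at B3LYP-D3(BJ)/def2-SVP in the gas phase stands at 22.5 kcal/mol below the complex of the two partners; C1-C3 is 1.57 Å long (bond order 0.95), N9-C4 is 1.55 Å long (0.98).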